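In both reactions the same ring meets the same small partner, acetylene, and the same two bonds are made. Here is the chloro case as drawn: `O=c1o[cH:7][c:4](Cl)[cH:5][cH:2]1.[CH:8]#[CH:1]>>O=C1O[C@H:7]2[C:4](Cl)=[CH:5][C@@H:2]1[CH:8]=[CH:1]2`. C2, next to the carbonyl carbon, takes up C8, and C7, next to the ring oxygen, takes up C1. The two acetylene carbons end up as a bridge across the ring, with C8 and C1 now joined by a double bond. The lactone stays in place in the product, as a bridge of two atoms between C2 and C7. C2-C5 and C4-C7, double in the usual drawing of the ring, each drop to a single bond, while C5-C4 rises to a double bond.

The one thing changed sits on C4: a chlorine in one member, a trifluoromethyl group in the other, as in `O=c1[cH:2][cH:5][c:4](C(F)(F)F)[cH:7]o1`. C4 makes no new bond to acetylene, but it is bonded directly to C7, which does. The group therefore stands next to a reacting atom. C2 lies beyond C5, with C5 between it and C4.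

I want to know three things. What does swapping the group do to the barrier? Does the change show at C7, beside the group, or does it reach C2 as well? And where does the step end?

Unless something else is named, an energy here is an electronic energy at ωB97M-V/def2-TZVP on geometries from B3LYP-D3(BJ)/def2-SVP in the gas phase, and a barrier is counted from the separated molecules. On the barrier, going from the trifluoromethyl member to the chloro member lowers the barrier in electronic energy above the separated molecules at ωB97M-V/def2-TZVP//B3LYP-D3(BJ)/def2-SVP in the gas phase by 1.4 kcal/mol, from 22.6 kcal/mol to 21.2 kcal/mol.

Now the transition states. The bond orders are of Wiberg's kind, in the IAO basis and the charges are IAO charges, at B3LYP-D3(BJ)/def2-SVP. The transition state is early in both members. Start at the bond beside the group: C7-C1 at the transition state of the chloro member, 2.16 Å, is shorter than C2-C8, 2.31 Å. Turn to the trifluoromethyl ring and read the same two bonds: C2-C8 at the transition state of the trifluoromethyl member, 2.31 Å, is longer than C7-C1, 2.16 Å. Setting the two rings side by side, the two members are about the same in the C2-C8 distance, the C7-C1 distance, the charge on C2, the charge on C8 and the charge on C1, all at the transition state. Back at C7, the atom beside the group, the calculation finds C7 with a charge of 0.09 e at the transition state of the chloro member and C7 with a charge of 0.11 e at the transition state of the trifluoromethyl member.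

Both products carry the group on a carbon of the new C5-C4 double bond. At the far end of the path, the reaction energy in electronic energy between the separate, relaxed molecules of the two sides at ωB97M-V/def2-TZVP//B3LYP-D3(BJ)/def2-SVP in the gas phase for the trifluoromethyl member, -41.0 kcal/mol, is higher than that for the chloro member, -42.4 kcal/mol.

One last check on the barriers: the barrier in electronic energy above the separated molecules at B3LYP-D3(BJ)/def2-SVP in the gas phase for the trifluoromethyl member, 18.4 kcal/mol, and that for the chloro member, 17.5 kcal/mol, are about the same.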